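You asked me this: in `CCc1ccc[c:2]([O:6]/[C:7](C)=[N:1]/C)c1>>CCc1ccc[c:2]([N:1](C)[C:7](C)=[O:6])c1`, how high is the climb, how long are the changing bonds at the transition state, and where does that state sit between the two ends of the path?

The forecaster pictured the lone pair of N1 attacking the ring carbon C2 from within the same molecule. It reasoned that the ring would migrate from oxygen to nitrogen by a nucleophilic substitution at that carbon. Let us read the drawing with that thought in mind. On the left, C2 is joined to O6, O6 is joined to C7, and C7 carries a double bond to N1, which bears a methyl group. On the right, C2 is joined to N1, N1 is joined to C7, and C7 carries a double bond to O6. So C2-O6 breaks and C2-N1 forms in the same step. An ethyl group stands meta to C2 on both sides of the arrow.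

As drawn, from left to right, this step is a Chapman rearrangement.

Now the height of the climb. The forecaster reasoned that C2, O6, C7 and N1 would have to form a tight cyclic arrangement with acute angles at C7 and C2. It argued that this would cost energy. It reasoned that C2 would have to accept the nucleophile with no electron-withdrawing substituent to help, and it judged the ethyl group irrelevant at that position. The forecaster thought that the developing amide would help the product more than the transition state. The forecaster concluded that these costs would set the barrier.

The forecaster pictured C2 passing over the short oxygen-carbon-nitrogen bite at about equal distance from O6 and N1. It expected both partial bonds to be long and similar. It expected C2-N1 to be slightly the longer of the two because nitrogen is larger. The forecaster concluded that both bonds would be partly made and partly broken, and that the transition state would be central.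

Now to the calculation. Energies are given in free energy (low modes after Grimme, 1 atm) at B3LYP-D3(BJ)/def2-SVP in the gas phase, unless something else is named, and a barrier is counted from the minimum at the reactant end of the path. Starting from `CCc1cccc(O/C(C)=N/C)c1`, the calculation arrives at a barrier of 39.4 kcal/mol in free energy (low modes after Grimme, 1 atm) above the minimum at the reactant end of the path at B3LYP-D3(BJ)/def2-SVP in the gas phase. The blind forecast of 38.0 kcal/mol for the barrier in free energy (low modes after Grimme, 1 atm) above the minimum at the reactant end of the path at B3LYP-D3(BJ)/def2-SVP in the gas phase came out 1.4 kcal/mol too low, which counts as a hit. For the whole step, ending at `CCc1cccc(N(C)C(C)=O)c1`, the calculation has a -17.2 kcal/mol reaction energy in free energy (low modes after Grimme, 1 atm) between the minima at the two ends of the path at B3LYP-D3(BJ)/def2-SVP in the gas phase. The path runs in one stage.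

Next, the two bonds at C2. The forming bond comes to C2-N1 at 1.43 Å at the product end of the path, and the saddle point has C2-N1 at 1.83 Å at the transition state. The forecast of 1.95 Å for C2-N1 came out 0.12 Å too long, which counts as a hit. On the oxygen side the path starts from C2-O6 at 1.38 Å at the reactant end of the path, and the optimised saddle point carries C2-O6 at 1.71 Å at the transition state. The forecast of 1.90 Å for C2-O6 came out 0.19 Å too long.

What about the bonding itself? Bond orders are Wiberg bond orders in the IAO basis and charges are IAO charges. The partial bonds at C2 show a C2-N1 bond order of 0.51 at the transition state and a C2-O6 bond order of 0.57. Beside them, the bonds at C7 show an O6-C7 bond order of 1.27 and a C7-N1 bond order of 1.56. N1 carries -0.33 e on N1 at the reactant end of the path and -0.23 e on N1 at the transition state. O6 carries -0.33 e on O6 at the reactant end of the path and -0.40 e on O6 at the transition state.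

How far have the bonds come? C2-N1 has covered 49% of the way to its product bond order, and C2-O6 has covered 42% of the way to its product bond order. On average the two forming and breaking bonds stand at 46% of their change in bond order. The blind forecast that the transition state would be central holds: this is a central transition state.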